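A: The forecaster saw the two structures, the bonds that change, the level and the medium; it saw no number of the calculation, neither an energy nor a distance.
B: Then show me what it saw.
A: The step as drawn is `ClC(Cl)(Cl)[C:3]([O:2][C@@H:5](Cc1ccccc1)[CH:1]=[CH2:9])=[NH:8]>>ClC(Cl)(Cl)[C:3](=[O:2])[NH:8][CH2:9]/[CH:1]=[CH:5]/Cc1ccccc1`.
B: And what class of step is this?
A: As drawn, from left to right, this step is a [3,3]-sigmatropic rearrangement of an allylic imidate to an amide (the Overman type).
B: Read the left side for me, atom by atom.
A: C3 carries the trichloromethyl group, a double bond to N8 and a single bond to O2. O2 leads on to C5, which bears a benzyl group and the alkene carbon C1, and C1 is double-bonded to the terminal C9.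
B: And the right side?
A: N8 now sits on C9 and keeps its bond to C3, O2 stands on C3 alone, and the double bond lies between C1 and C5, with the benzyl group staying on C5.
B: Which bonds does that change?
A: N8-C9 forms and O2-C5 breaks. C3-O2 rises to a double bond and N8-C3 drops to a single bond. C5-C1 rises to a double bond and C1-C9 drops to a single bond. The six atoms N8, C3, O2, C5, C1 and C9 are the reacting ring.
B: What did the forecaster make of that?
A: The forecaster reasoned that the trichloromethyl group on C3 would make N8 a weaker nucleophile. It thought the net effect on the barrier would be small. The forecaster inferred a free-energy barrier from chair-like steps of this kind, for the gas phase with no catalyst.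
B: And the geometry?
A: The forecaster reasoned that O2 would be a good leaving group and that C5 would stabilise positive character at the allyl terminus. It expected O2-C5 to be stretched and N8 still to stand at a distance from C9, and it guessed a length for each. The forecaster concluded that the transition state should be central.
B: Now the energies. What is the footing?
A: Barriers are counted from the minimum at the reactant end of the path; unless something else is named they are given in free energy (low modes after Grimme, 1 atm), in the gas phase, at ωB97M-V/def2-TZVP//B3LYP-D3(BJ)/def2-SVP.
B: How high is the climb?
A: Keeping the structures of the saddle point and of the minima on both sides as B3LYP-D3(BJ)/def2-SVP gave them, the barrier in free energy (low modes after Grimme, 1 atm) above the minimum at the reactant end of the path in the gas phase is 27.8 kcal/mol at B3LYP-D3(BJ)/def2-SVP, 31.3 kcal/mol at B3LYP/6-31G(d), 34.5 kcal/mol at M06-2X/6-311+G(d,p), 33.1 kcal/mol at ωB97X-D/6-311+G(d,p) and 33.7 kcal/mol at ωB97M-V/def2-TZVP. The blind forecast of 27.0 kcal/mol for the barrier in free energy (low modes after Grimme, 1 atm) above the minimum at the reactant end of the path at ωB97M-V/def2-TZVP//B3LYP-D3(BJ)/def2-SVP in the gas phase came out 6.7 kcal/mol too low.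
B: And the two ends of the path?
A: The step comes with a -15.6 kcal/mol reaction energy in free energy (low modes after Grimme, 1 atm) between the minima at the two ends of the path at ωB97M-V/def2-TZVP//B3LYP-D3(BJ)/def2-SVP in the gas phase.
B: Turn to the saddle point itself.
A: The optimised structure has a single imaginary frequency of 367i cm-1, and its reacting ring is a chair. N8-C9 makes up 54% of the stretching of the two forming and breaking bonds in the imaginary mode, and O2-C5 makes up 46% of the stretching of the two forming and breaking bonds in the imaginary mode.
B: What is the length of the forming bond?
A: The computed structure has an N8-C9 distance of 2.25 Å at the transition state. The forecast of 2.20 Å for N8-C9 came out 0.05 Å too short, which counts as a hit. The path closes with an N8-C9 distance of 1.45 Å at the product end of the path.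
B: And the breaking bond?
A: The calculation takes it from an O2-C5 distance of 1.45 Å at the reactant end of the path to an O2-C5 distance of 1.99 Å at the transition state. The forecast of 2.00 Å for O2-C5 came out 0.01 Å too long, which counts as a hit.
B: What measure comes next?
A: By bond order is meant the Wiberg bond order in the IAO basis, by charge the IAO charge, at B3LYP-D3(BJ)/def2-SVP.
B: How far has each bond come?
A: The structure shows N8-C9 with a bond order of 0.28 at the transition state and O2-C5 with a bond order of 0.35. N8-C9 has made 28% of its change in bond order, and O2-C5 has made 60% of its change in bond order.
B: And the other ring bonds?
A: Around C3 stand C3-O2 with a bond order of 1.38 and N8-C3 with a bond order of 1.58. Around C1 stand C5-C1 with a bond order of 1.36 and C1-C9 with a bond order of 1.56.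
B: What does the path as a whole look like?
A: Along the path the bonds change in one stage. On average the two forming and breaking bonds stand at 44% of their change in bond order at the transition state, and the two bonds show a synchronicity of 0.64 at the transition state. The blind forecast that the transition state would be central holds: the saddle point is central.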